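`CC(C)[CH2:7][C@@H:5](C)[O:8][CH:2]=[O:6]`

I start with the ring of six atoms in which the bonds change: H7, C7, C5, O8, C2 and O6, going round and back to H7. The step as drawn is `CC(C)[CH2:7][C@@H:5](C)[O:8][CH:2]=[O:6]>>CC(C)/[CH:7]=[CH:5]\C.[O:8]=[CH:2][OH:6]`. As drawn, from left to right, this step is an ester pyrolysis (syn elimination of an acid from a carboxylic or carbonic ester).

I go through the left side atom by atom. C7 carries the isopropyl group and H7. C5 carries a methyl group and O8. O8 is bonded to C2, and C2 is double-bonded to O6. Now the changes. H7-C7 breaks. H7-O6 forms. C5-O8 breaks. C7-C5 rises to a double bond. O8-C2 rises to a double bond. C2-O6 drops to a single bond. That leaves an alkene and an acid as the two products.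

Two things are open for me. How high is the saddle point above the reactant? And when I say "the barrier", which number do I mean? I settle the counting now: barriers are counted from the reactant at its lowest located minimum; unless something else is named they are given in electronic energy, in the gas phase, at ωB97M-V/def2-TZVP//B3LYP-D3(BJ)/def2-SVP. My starting number is a 51.1 kcal/mol barrier in electronic energy above the reactant at its lowest located minimum at ωB97M-V/def2-TZVP//B3LYP-D3(BJ)/def2-SVP in the gas phase.

I keep this saddle point and take the kinds of energy in turn. With zero-point energy I arrive at a 46.2 kcal/mol barrier in electronic energy with zero-point energy above the reactant at its lowest located minimum at ωB97M-V/def2-TZVP//B3LYP-D3(BJ)/def2-SVP in the gas phase. Enthalpy comes next, with a 46.4 kcal/mol barrier in enthalpy above the reactant at its lowest located minimum at ωB97M-V/def2-TZVP//B3LYP-D3(BJ)/def2-SVP in the gas phase. The free energy of activation is the free energy of the saddle point minus that of the reactant minimum, the quantity that enters a rate expression. The harmonic treatment gives me a 45.8 kcal/mol barrier in free energy (harmonic, 1 atm) above the reactant at its lowest located minimum at ωB97M-V/def2-TZVP//B3LYP-D3(BJ)/def2-SVP in the gas phase. The low modes are my next choice, and with them I have a 46.0 kcal/mol barrier in free energy (low modes after Grimme, 1 atm) above the reactant at its lowest located minimum at ωB97M-V/def2-TZVP//B3LYP-D3(BJ)/def2-SVP in the gas phase. Then I change the standard state. The harmonic treatment now gives a 45.8 kcal/mol barrier in free energy (harmonic, 1 M) above the reactant at its lowest located minimum at ωB97M-V/def2-TZVP//B3LYP-D3(BJ)/def2-SVP in the gas phase. The low-mode treatment gives a 46.0 kcal/mol barrier in free energy (low modes after Grimme, 1 M) above the reactant at its lowest located minimum at ωB97M-V/def2-TZVP//B3LYP-D3(BJ)/def2-SVP in the gas phase.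

Now I keep the geometries and change the method. Side by side, the barrier in electronic energy above the reactant at its lowest located minimum in the gas phase, always with the saddle point and the minima on both sides as optimised at B3LYP-D3(BJ)/def2-SVP, comes to 46.5 kcal/mol at B3LYP-D3(BJ)/def2-SVP, 48.6 kcal/mol at B3LYP-D3(BJ)/6-31G(d), 53.5 kcal/mol at M06-2X/6-311+G(d,p), 53.8 kcal/mol at M06-2X/def2-TZVP and 51.1 kcal/mol at ωB97M-V/def2-TZVP. How does each one stand against the level that made the geometries? I start the comparison here: in electronic energy in the gas phase, the change from B3LYP-D3(BJ)/def2-SVP to B3LYP-D3(BJ)/6-31G(d)//B3LYP-D3(BJ)/def2-SVP raises the barrier, counted from the reactant at its lowest located minimum, by 2.1 kcal/mol. I take the next comparison: in electronic energy in the gas phase, the change from B3LYP-D3(BJ)/def2-SVP to M06-2X/6-311+G(d,p)//B3LYP-D3(BJ)/def2-SVP raises the barrier, counted from the reactant at its lowest located minimum, by 7.0 kcal/mol. A third comparison completes the set: in electronic energy in the gas phase, the change from B3LYP-D3(BJ)/def2-SVP to M06-2X/def2-TZVP//B3LYP-D3(BJ)/def2-SVP raises the barrier, counted from the reactant at its lowest located minimum, by 7.3 kcal/mol.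

The medium is the remaining thing I vary. Going from the gas phase to a conductor-like polarizable continuum model of acetonitrile at B3LYP-D3(BJ)/def2-SVP, in electronic energy, lowers the barrier, counted from the reactant at its lowest located minimum, by 1.6 kcal/mol. The second model of that solvent has its own shift: going from the gas phase to the SMD (solvation model based on density) continuum model of acetonitrile at B3LYP-D3(BJ)/def2-SVP, in electronic energy, lowers the barrier, counted from the reactant at its lowest located minimum, by 1.2 kcal/mol. Then I turn to the other solvent: going from the gas phase to a conductor-like polarizable continuum model of toluene at B3LYP-D3(BJ)/def2-SVP, in electronic energy, moves the barrier, counted from the reactant at its lowest located minimum, by 0.9 kcal/mol, which counts as about the same. Its second model completes the medium: going from the gas phase to the SMD (solvation model based on density) continuum model of toluene at B3LYP-D3(BJ)/def2-SVP, in electronic energy, moves the barrier, counted from the reactant at its lowest located minimum, by 0.4 kcal/mol, which counts as about the same.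

Where does the step lead? The step has a reaction energy of 11.1 kcal/mol in electronic energy between the minima at the two ends of the path at ωB97M-V/def2-TZVP//B3LYP-D3(BJ)/def2-SVP in the gas phase. It also has a reaction energy of 10.0 kcal/mol in electronic energy between the minima at the two ends of the path at B3LYP-D3(BJ)/def2-SVP in the gas phase.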